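`c1ccc(-c2cccc[c:5]2[N+:1]#[C-:7])cc1>>c1ccc(-c2cccc[c:5]2[C:7]#[N:1])cc1`

`COCc1cccc[c:5]1[N+:1]#[C-:7]>>COCc1cccc[c:5]1[C:7]#[N:1]`

The two reactions drawn here belong to one class: read from left to right, each is a rearrangement of an isocyanide to a nitrile.

What stays the same in both reactions is the reacting unit: a benzene ring whose carbon C5 carries an isocyano group, bound through its nitrogen N1, with N1 triply bonded to the terminal carbon C7. As drawn, N1 bears a formal positive charge and C7 a formal negative charge. In the phenyl member and the methoxymethyl member alike, the C5-C7 bond forms and the C5-N1 bond breaks, while N1 and C7 remain joined by a triple bond. The one group that differs stands on the ring carbon adjacent to C5, next to a reacting atom and with no bond of its own among those that change. In the phenyl member, that group is a second benzene ring, attached by a carbon-carbon single bond. In the methoxymethyl member, it is a methylene carbon bonded to the ring and to an oxygen that carries a methyl group. Each product is a nitrile: its cyano group is bound to C5 through C7, N1 is the terminal atom, and neither atom bears a formal charge. The varied group remains on its ring carbon.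

For either member a barrier is the height above the reactant at its lowest located minimum; both levels are asked on one set of geometries, optimised at B3LYP-D3(BJ)/def2-SVP; gaps of 1.0 kcal/mol or less are left uncalled; the barriers are told in electronic energy, in the gas phase.

At B3LYP-D3(BJ)/def2-SVP the barrier is 42.2 kcal/mol for the phenyl member and 40.9 kcal/mol for the methoxymethyl member; between the two lies a gap of 1.3 kcal/mol, the methoxymethyl member being the lower.

The barriers at ωB97M-V/def2-TZVP are 37.2 kcal/mol for the phenyl member and 36.0 kcal/mol for the methoxymethyl member: the two lie 1.2 kcal/mol apart, and the methoxymethyl member has the lower barrier.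

The barriers move by -5.0 kcal/mol for the phenyl member and by -4.9 kcal/mol for the methoxymethyl member between B3LYP-D3(BJ)/def2-SVP and ωB97M-V/def2-TZVP; the gap between the two, counted as the methoxymethyl member's barrier less the phenyl member's, changes from -1.3 kcal/mol to -1.2 kcal/mol, by 0.1 kcal/mol.

Over 134 counted pairs, made of 132 reactions of this class, a single barrier moves by a median of 5.0 kcal/mol, the gap of a pair by a median of 0.1 kcal/mol, signs left aside; eight of ten gaps keep within 0.3 kcal/mol; of the 17 pairs whose gap is called at B3LYP-D3(BJ)/def2-SVP, the order is kept at ωB97M-V/def2-TZVP by 7, turned round by none and too close to call for 10; the count holds this pair too.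

For a further pair of this class, take the gap at B3LYP-D3(BJ)/def2-SVP as the estimate of the gap at ωB97M-V/def2-TZVP, usually to within 0.3 kcal/mol; a barrier by itself moves by 5.0 kcal/mol in the median, at least twice as far as a gap (0.1 kcal/mol); what is counted is how the change of level carries through a pair, not the error of either level.

Here the gap moves by 0.1 kcal/mol and so lies within the 0.3 kcal/mol that eight of ten keep; and the order stands: the lower barrier is the methoxymethyl member's at B3LYP-D3(BJ)/def2-SVP and at ωB97M-V/def2-TZVP.

How often such an estimate holds was counted on some computed cases of the class; for further cases it may hold less often.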